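What could the forecaster see, and what not? It saw the structures, the bonds that change, the level, the medium and what was asked. It saw no number of the calculation.

What is drawn? The reaction as drawn is `COC(=O)C1(C(=O)OC)C[CH:1]([S@:9](C)=[O:5])[CH2:2]1>>COC(=O)C1(C(=O)OC)C[CH:1]=[CH:2]1.C[S:9][OH:5]`. The reactant has a ring of four carbons. One ring carbon bears the two ester groups, C1 bears the sulfur S9, and S9 carries a methyl group and O5. C2 stands next to C1 and carries H2. On the right, H2-O5 forms, H2-C2 breaks and C1-S9 breaks, C2-C1 rises to a double bond, and S9-O5 drops to a single bond. The ring stays intact, and O5 stays on S9.

The step drawn here, read from left to right, is a sulfoxide syn elimination.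

What should the climb cost? The forecaster reasoned that no charges would separate. It thought the price would lie in stretching two sigma bonds at once. It expected the ring to hold the carbon-sulfur bond and the hydrogen on C2 near eclipsed, so the penalty for reaching that arrangement should be small. It expected the methyl group and the two ester groups to add little to the price.

How far should each bond have stretched at the saddle point? The forecaster reasoned that C1-S9 would be the weakest link and would give way readily. It pictured H2-C2 lengthened, with H2 on its way toward O5.

Where on the path should the saddle point sit? The forecaster concluded that it would sit in the middle because both bonds would be partly broken and the double bond partly formed.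

How high is the climb in the calculation? What follows is enthalpy at PBE0-D3(BJ)/def2-TZVP on geometries from B3LYP-D3(BJ)/def2-SVP in the gas phase, with each barrier counted from the reactant at its lowest located minimum, wherever nothing else is named. Keeping the structures of the saddle point and of the minima on both sides as B3LYP-D3(BJ)/def2-SVP gave them, the barrier in enthalpy above the reactant at its lowest located minimum in the gas phase is 23.4 kcal/mol at B3LYP-D3(BJ)/def2-SVP, 27.6 kcal/mol at B3LYP-D3(BJ)/6-31G(d), 30.5 kcal/mol at M06-2X/6-31G(d), 27.7 kcal/mol at ωB97X-D/def2-SVP and 32.2 kcal/mol at PBE0-D3(BJ)/def2-TZVP. The blind forecast of 30.0 kcal/mol for the barrier in enthalpy above the reactant at its lowest located minimum at PBE0-D3(BJ)/def2-TZVP//B3LYP-D3(BJ)/def2-SVP in the gas phase lies 2.2 kcal/mol under the calculated value.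

What do the two sides and the surrounding medium contribute? Between left and right stands a reaction energy of 28.1 kcal/mol at PBE0-D3(BJ)/def2-TZVP//B3LYP-D3(BJ)/def2-SVP in the gas phase, in enthalpy, between the separate, relaxed molecules of the two sides. For acetonitrile, the barrier, counted from the reactant at its lowest located minimum, rises by 2.1 kcal/mol on the way from the gas phase into a conductor-like polarizable continuum model of acetonitrile, at B3LYP-D3(BJ)/def2-SVP, in electronic energy. The barrier, counted from the reactant at its lowest located minimum, moves by 1.0 kcal/mol on the way from the gas phase into the SMD (solvation model based on density) continuum model of acetonitrile, at B3LYP-D3(BJ)/def2-SVP, in electronic energy: the two values count as about the same. For toluene, the barrier, counted from the reactant at its lowest located minimum, rises by 1.1 kcal/mol on the way from the gas phase into a conductor-like polarizable continuum model of toluene, at B3LYP-D3(BJ)/def2-SVP, in electronic energy. The barrier, counted from the reactant at its lowest located minimum, moves by 0.1 kcal/mol on the way from the gas phase into the SMD (solvation model based on density) continuum model of toluene, at B3LYP-D3(BJ)/def2-SVP, in electronic energy: the two values count as about the same.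

Where do the atoms stand at the saddle point? Take the bond that H2 leaves. The optimised structure has H2-C2 measuring 1.10 Å at the reactant end of the path, and then H2-C2 measuring 1.37 Å at the transition state. The forecast of 1.35 Å for H2-C2 is 0.02 Å shorter than the calculated value and counts as a hit.

Now the bond to sulfur. Along the path the calculation has C1-S9 measuring 1.86 Å at the reactant end of the path, and then C1-S9 measuring 2.43 Å at the transition state. For this bond, the forecast of 2.25 Å for C1-S9 is 0.18 Å shorter than the calculated value.

What of the bond that H2 enters? The saddle point has H2-O5 measuring 1.23 Å, and the path ends with H2-O5 measuring 0.98 Å at the product end of the path. The four atoms from H2 to S9 lie at an angle H2-C2-C1-S9 of -3° at the transition state.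

What happens to the charges on the way up? Charges are IAO charges and bond orders are Wiberg bond orders in the IAO basis, at B3LYP-D3(BJ)/def2-SVP. The sulfur shows S9 with a charge of 1.04 e at the reactant end of the path, and then S9 with a charge of 0.62 e at the transition state. The oxygen shows O5 with a charge of -0.88 e at the reactant end of the path, and then O5 with a charge of -0.68 e at the transition state. The migrating atom shows H2 with a charge of 0.15 e at the reactant end of the path, and then H2 with a charge of 0.24 e at the transition state.

And the bond orders? The saddle point carries H2-C2 with a bond order of 0.43 and H2-O5 with a bond order of 0.45. Along the path H2-C2 and H2-O5 change together. The bond order of H2-C2 at the transition state, 0.43, and that of C1-S9, 0.39, are about the same. The link between the two alkene carbons stands at C2-C1 with a bond order of 1.36 at the transition state.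

How far along the path is the saddle point? The path runs in one stage. The three forming and breaking bonds have made 55% of their change in bond order on average at the transition state, and the calculation assigns a synchronicity of 0.99 at the transition state. The blind forecast that the transition state would be central holds: the saddle point is central.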